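`C=N/[CH:2]=[C:3](/[C:6](=C)O)[NH2:9]`

Two bonds carry this step: C6-C2 forms and C6-C3 breaks. C6 is the carbon of the enol group, the one that bears the hydroxyl group and a terminal methylene. In the starting material `C=N/[CH:2]=[C:3](/[C:6](=C)O)[NH2:9]` it sits on C3, the alkene carbon that also holds the amino nitrogen N9. C2 is the other alkene carbon, and it carries the imine nitrogen. In the product `C=N[CH:2]([C:6](=C)O)[C-:3]=[NH2+:9]` the enol group has moved over to C2. C3 is then drawn with a negative charge and a double bond to N9, which takes the positive charge. Alongside the shift, C3-C2 drops to a single bond and C3-N9 rises to a double bond.

C6, C2 and C3 are the reacting atoms, so the transition state contains a ring of three atoms, with C6 held between its old partner and its new one.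

Several things are open. How high is the climb? Where on the path does the transition state lie? What do the two bonds to C6 look like near the top, and what do they look like at the product end? Does the shift pass through a resting place on the way?

A word on conventions comes before any figure. For the bonds, by bond order is meant the Wiberg bond order in the IAO basis, by charge the IAO charge. For the energies, what follows is electronic energy at B3LYP-D3(BJ)/def2-SVP in the gas phase wherever nothing else is named, with each barrier counted from the minimum at the reactant end of the path.

Now follow the enol group from the reactant end. The place to look is the triangle itself, where C6 is in contact with both carbons. In the calculation, 51% into the stretch of the path in which the bonds change, the electronic energy at B3LYP-D3(BJ)/def2-SVP in the gas phase stands at 78.0 kcal/mol above the minimum at the reactant end of the path; C6-C2 is 1.82 Å long (bond order 0.47), C6-C3 is 1.70 Å long (0.68).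

Where is the top of the hill from here? According to the calculation, the transition state comes at 57% of the stretch of the path in which the bonds change. As for its character, judged by how far the bond changes have come, the transition state is central.

The height is the figure a synthetic chemist asks for. The calculation gives a barrier of 79.0 kcal/mol in electronic energy above the minimum at the reactant end of the path at B3LYP-D3(BJ)/def2-SVP in the gas phase. A single-point energy on the same geometries gives a barrier of 75.5 kcal/mol in electronic energy above the minimum at the reactant end of the path at ωB97M-V/def2-TZVP//B3LYP-D3(BJ)/def2-SVP in the gas phase.

The question of a resting place has a plain answer: the path has a single stage.

How do the two bonds to C6 pace themselves across that stage? For the new bond, C6-C2 reaches half of its change at 52% of the stretch of the path in which the bonds change. For the old bond, C6-C3 reaches half of its change at 60% of that stretch.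

What remains is the product end. The things to check there are the contact of C6 with C3, the new link of C6 to C2, and the energy of the charge-separated structure against the starting enamine. By the calculation, 99% into the stretch of the path in which the bonds change, the electronic energy at B3LYP-D3(BJ)/def2-SVP in the gas phase stands at 56.1 kcal/mol above the minimum at the reactant end of the path; C6-C2 is 1.55 Å long (bond order 0.92), C6-C3 is 2.21 Å long (0.07).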